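`C[C@@H:2]1[O:7][CH:4]=[C:9]1C1CC1`

A methyl group and a hydrogen sit on C2, a cyclopropyl group sits on C9, and a hydrogen sits on C4 in `C[C@@H:2]1[O:7][CH:4]=[C:9]1C1CC1>>C/[CH:2]=[C:9](\C1CC1)[CH:4]=[O:7]`. The step drawn here, read from left to right, is a four-electron ring opening of a 2H-oxete.

What is the reactant? Drawn as `C[C@@H:2]1[O:7][CH:4]=[C:9]1C1CC1`, it is a four-membered ring of three carbons and one oxygen. C2 is its stereocentre, and O7 links C2 to C4, the carbon double-bonded to C9.

Which bonds change? O7-C2 breaks. O7-C4 rises to a double bond. C4-C9 drops to a single bond, and C9-C2 rises to a double bond.

What is the product? Drawn as `C/[CH:2]=[C:9](/[CH:4]=[O:7])C1CC1`, it is an unsaturated aldehyde: C4 is the aldehyde carbon, bonded to C9, and the methyl group on C2 stands trans to C4 across the C9-C2 double bond.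

Nothing was optimised in a solvent model: the gas-phase geometries are kept, and the energy in such a model is computed on them as they are; the level is B3LYP-D3(BJ)/def2-SVP throughout, and the kind of energy is electronic; each barrier stands above the reactant at its lowest located minimum. From a conductor-like polarizable continuum model of acetonitrile to the SMD (solvation model based on density) continuum model of acetonitrile this step's barrier goes from 22.4 kcal/mol to 22.8 kcal/mol, a shift of +0.4 kcal/mol with the change of model. In the class as counted, 318 steps, the barrier shifts by a median of +0.3 kcal/mol, in eight of ten steps by +0.1 kcal/mol to +0.5 kcal/mol; this step belongs to those counted and lies within that span. Should a further step of the class come up, the class's rule gives that step's barrier in the SMD model of acetonitrile as the one in the conductor-like model of acetonitrile plus 0.3 kcal/mol, the margin being 0.2 kcal/mol, the span's greatest distance from the median; that margin is on the change of model alone; at 0.2 kcal/mol the margin is over half of the median's 0.3 kcal/mol: the rule says which way the barrier shifts rather than how far. For the step at hand, 22.4 kcal/mol plus 0.3 kcal/mol gives 22.7 kcal/mol, and the calculation in the SMD model of acetonitrile has 22.8 kcal/mol, so that 0.1 kcal/mol lies between the two, inside the margin; the barrier in the conductor-like model of acetonitrile, left as it is, lies 0.4 kcal/mol from the value computed in the SMD model of acetonitrile.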